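`C/[CH:9]=[S+:5]/[O-:7].COC(=O)[C:6]#[C:1]C(F)(F)F`

A methyl group and a hydrogen sit on C9 of the sulfine, and an ester group and a trifluoromethyl group sit on the two ends of the alkyne, as the drawing shows: `C/[CH:9]=[S+:5]/[O-:7].COC(=O)[C:6]#[C:1]C(F)(F)F>>COC(=O)[C:6]1=[C:1](C(F)(F)F)[O:7][S:5][C@H:9]1C`. As drawn, from left to right, this step is a 1,3-dipolar cycloaddition of a sulfine (a thiocarbonyl oxide) to an alkyne.

The sulfine is a chain of three atoms: C9, S5 and O7. C9 is joined to S5 by a double bond and S5 to O7 by a single bond; S5 carries a formal positive charge and O7 a formal negative charge. The two ends of this chain, C9 and O7, are the atoms that take on new partners.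

The alkyne offers two atoms, C6 and C1, joined by a triple bond. C6 bears the methyl ester through its carbonyl carbon, and C1 bears the trifluoromethyl group. Neither alkyne carbon carries a hydrogen. The bonds of the ester and of the trifluoromethyl group stay as drawn.

The pairing as drawn puts C9 on the ester-bearing carbon C6 and O7 on C1, the carbon with the trifluoromethyl group. Two bonds form: C9-C6 and O7-C1. C9-S5 drops to a single bond, and C6-C1 drops to a double bond. The line between S5 and O7 is single on both sides of the drawing.

The product is neutral and holds a new five-membered ring of C6, C1, O7, S5 and C9. C1 now bears O7, and C9 is a stereocentre carrying its methyl group, its hydrogen, S5 and C6.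

The geometries come from B3LYP-D3(BJ)/def2-SVP; the barriers, electronic energies in the gas phase, count from the separated molecules. This step's barrier reads 12.8 kcal/mol at M06-2X/def2-TZVP and 12.7 kcal/mol at ωB97M-V/def2-TZVP, a move by -0.1 kcal/mol. That move has a median of -0.5 kcal/mol in its class (511 steps computed alike) and runs from -1.1 kcal/mol to +0.2 kcal/mol in eight of ten: this step lies inside that span. A small median move, -0.5 kcal/mol: on a next step of this class computed alike allow for 0.7 kcal/mol around the barrier at M06-2X/def2-TZVP with the median added: so near the sum came to the barrier at ωB97M-V/def2-TZVP in eight of ten or more of these steps. For this step too the sum came within the allowance: 12.3 kcal/mol, 0.4 kcal/mol from its barrier at ωB97M-V/def2-TZVP.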